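Which bonds have to be made and broken in `C=[C:3](C/[N:2]=[CH:1]\C)[NH2:4]>>C=[C:3]1C[N:2]1[CH:1](C)[NH2:4]`, and what does the calculation say of its barrier?

Two bonds have to be made, N4-C1 and C3-N2, and one has to be broken, C3-N4, while C1-N2 drops to a single bond. Steps of two public data sets, computed anew, with the same pattern of forming, breaking and order-changing bonds between the same elements make up its class.

Let us go through the reactant slowly, starting at C3. The molecule is an open chain, neutral, with no ring anywhere. C3 is an alkene carbon with three partners: a terminal methylene group, joined to it by a double bond; the amino group, whose nitrogen is N4; and a methylene linker. That linker leads to N2, the nitrogen of an imine. N2 carries no hydrogen and is joined to C1 by a double bond. C1, the imine carbon, carries one hydrogen and a methyl group. The reactant is therefore an amino-substituted alkene and an imine in one chain, with a single methylene group between C3 and N2.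

The amino group changes its carbon in this step: N4 is lost from C3 and ends up on C1, with both of its hydrogens still in place. The four reacting atoms C1, N2, C3 and N4 make up a ring of four atoms at the transition state.

What is new in the product, `C=[C:3]1C[N:2]1[CH:1](C)[NH2:4]`, is a three-membered ring of C3, N2 and the linker carbon, which makes it a methyleneaziridine. C3 keeps its terminal methylene group and now bears N2 in place of N4. N2 bears C1 outside the ring, and C1 is now a saturated carbon with a hydrogen, a methyl group and the amino group.

Counted from the minimum at the reactant end of the path: electronic energies, gas phase, geometries from B3LYP-D3(BJ)/def2-SVP throughout. Between B3LYP/def2-SVP and B3LYP-D3(BJ)/def2-SVP this step's barrier moves by -0.1 kcal/mol: from 78.4 kcal/mol to 78.3 kcal/mol. Its class, 101 steps computed alike, has a median of -0.6 kcal/mol for that change, with eight of ten from -1.7 kcal/mol to +0.2 kcal/mol: this step lies inside that span. For a next step of this class computed alike: add the class's median to the barrier at B3LYP/def2-SVP and allow for 1.1 kcal/mol: in eight of ten or more of these steps the sum lay that near the barrier at B3LYP-D3(BJ)/def2-SVP. For this step too the sum came within the allowance: 77.8 kcal/mol, 0.5 kcal/mol from its barrier at B3LYP-D3(BJ)/def2-SVP; with nothing added the two barriers lie 0.1 kcal/mol apart; this step is one of the 101 steps counted.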